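`CC(C)(OC(F)(F)F)[C:8]#[CH:2].Cl[B:4](Cl)[Cl:3]`

The bonds at issue are C8-B4, C2-Cl3 and B4-Cl3, in the reaction `CC(C)(OC(F)(F)F)[C:8]#[CH:2].Cl[B:4](Cl)[Cl:3]>>CC(C)(OC(F)(F)F)/[C:8](=[CH:2]/[Cl:3])[B:4](Cl)Cl`. As drawn, from left to right, this step is a haloboration of an alkyne, boron and the halogen adding to one side over four centres. The alkyne `[CH:2]#[C:8]C(C)(C)OC(F)(F)F` ends in C2, which bears one hydrogen. The other alkyne carbon, C8, bears a carbon that carries two methyl groups and a trifluoromethoxy group. The partner `Cl[B:4](Cl)[Cl:3]` is boron trichloride, in which B4 holds three chlorine atoms, Cl3 among them. In the reactants, neither C8 nor C2 bears a bond to boron or chlorine. Four atoms carry these changes: C8, C2, B4 and Cl3. C8-B4 forms and C2-Cl3 forms in the same step, and B4-Cl3 breaks. The triple bond between C8 and C2 is drawn as a double bond in the product. The product `CC(C)(OC(F)(F)F)/[C:8](=[CH:2]/[Cl:3])[B:4](Cl)Cl` is an alkene: C8 now bears B4 with its two remaining chlorine atoms, C2 bears Cl3 and its hydrogen, and Cl3 and B4 stand cis across that double bond. The two barriers told here count from the separated molecules; in this class two molecules meet at the saddle point; all at B3LYP-D3(BJ)/def2-SVP, geometries and harmonic frequencies too, as ideal gases at 298.15 K and 1 atm each. From electronic to Gibbs free energy a barrier adds three changes: zero-point energy, thermal enthalpy, and entropy times minus the temperature. This step's barrier: 12.6 kcal/mol in electronic energy, 26.0 kcal/mol in free energy; the correction is +13.4 kcal/mol. The entropy term alone comes to +13.3 kcal/mol: at the saddle point two molecules move as one unit, and free motion has turned into vibration. The class is counted over 59 steps: their median correction is +12.3 kcal/mol, and four in five of them fall between +10.4 kcal/mol and +13.9 kcal/mol; the step told here lies inside that range. An estimate for a further step of the class: its electronic barrier and 12.3 kcal/mol on top, give or take 1.9 kcal/mol; at least four counted steps in five bear that out. Tried on this step: 12.6 kcal/mol and 12.3 kcal/mol add up to 24.9 kcal/mol; the calculation gives 26.0 kcal/mol: 1.1 kcal/mol off, inside the margin.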